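Can you walk me through this step, `CC[C:9]#[CH:8].C[B:2](Cl)[Cl:5]>>CC/[C:9](=[CH:8]/[Cl:5])[B:2](C)Cl`, starting from the drawing?

Gladly, and we begin with what sits on the reacting atoms. On the alkyne, C9 carries an ethyl group and C8 carries a single hydrogen. On the boron side, B2 carries a methyl group and two chlorines, and the one labelled Cl5 is the chlorine that moves. Partner A is `[CH:8]#[C:9]CC`, which bears C8 and C9, and partner B is `C[B:2](Cl)[Cl:5]`, which bears B2 and Cl5. The step drawn here, read from left to right, is a haloboration of an alkyne, boron and the halogen adding to one side over four centres.

Now count the changes in the drawing. Two bonds form, C9-B2 and C8-Cl5, and one breaks, B2-Cl5. Between C9 and C8 the drawing shows a triple bond on the left and a double bond on the right.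

For what comes next, charges are IAO charges and bond orders are Wiberg bond orders in the IAO basis, at B3LYP-D3(BJ)/def2-SVP. Several questions are open. How long are the three bonds at the transition state? How far has each one come, and do they move as one? Which partner hands over electrons? How high is the climb, where does the step end, and what does it take to bend each partner into shape?

Take the geometry. The optimised saddle point has 1.71 Å for C9-B2 and 2.40 Å for C8-Cl5 and 1.98 Å for B2-Cl5 at the transition state. For comparison, the bond that breaks begins with B2-Cl5 measuring 1.77 Å at the reactant end of the path.

Now the progress of each bond. C9-B2 has made 64% of its change in bond order at the transition state, C8-Cl5 has made 27% of its change in bond order, and B2-Cl5 has made 37% of its change in bond order. At the transition state, C9-B2 is further along than C8-Cl5, and at the transition state, B2-Cl5 is less advanced than C9-B2. Along the path C8-Cl5 and B2-Cl5 change together, and along the path the bonds change in one stage. Where does this point lie between reactant and product? On average the three forming and breaking bonds stand at 43% of their change in bond order at the transition state, and this is a central transition state.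

Turning to the electrons, partner A has given up 0.29 e of charge at the transition state, and partner B has taken up 0.29 e of charge at the transition state. The carbon receiving the chlorine is worth a look, and the calculation has C8 with a charge of -0.24 e at the reactant end of the path and C8 with a charge of -0.01 e at the transition state.

Now the energy. Energies are given in electronic energy at ωB97X-D/def2-TZVP//B3LYP-D3(BJ)/def2-SVP in the gas phase and a barrier is counted from the complex of the two partners, unless something else is named. The climb comes out as a barrier of 24.2 kcal/mol at ωB97X-D/def2-TZVP//B3LYP-D3(BJ)/def2-SVP in the gas phase, in electronic energy, above the complex of the two partners. The step closes with a reaction energy of -9.3 kcal/mol at ωB97X-D/def2-TZVP//B3LYP-D3(BJ)/def2-SVP in the gas phase, in electronic energy, between the minima at the two ends of the path. As for bending each partner into shape, the electronic distortion energy of partner B at B3LYP-D3(BJ)/def2-SVP in the gas phase, 28.6 kcal/mol, is larger than that of partner A, 15.6 kcal/mol.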